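`Clc1ccc([CH:4]=[N+:9]=[N-:1])cc1.N#CC[C:2]#[CH:7]`

The diazo carbon C4 of `[N-:1]=[N+:9]=[CH:4]c1ccc(Cl)cc1` bears one hydrogen and a chlorophenyl ring, the central nitrogen N9 stands next to it, and the terminal nitrogen N1 ends the chain. This diazo compound is common to all four members of the series. Its partner is in each case a terminal alkyne, with a hydrogen on C7 and the varying group on C2. The cyanomethyl member serves as the example: `Clc1ccc([CH:4]=[N+:9]=[N-:1])cc1.N#CC[C:2]#[CH:7]>>N#CC[C:2]1=[CH:7][C@H:4](c2ccc(Cl)cc2)[N:9]=[N:1]1`. Two bonds form in this step, C4-C7 and N1-C2. C4-N9 drops to a single bond, C2-C7 drops from a triple to a double bond, and the reacting atoms C4, N9, N1, C2 and C7 make a ring of five atoms at the transition state in every member. The product `N#CC[C:2]1=[CH:7][C@H:4](c2ccc(Cl)cc2)[N:9]=[N:1]1` keeps the chlorophenyl ring on C4 and carries the varying group on C2, which is bonded to N1 and C7. The variation sits directly on a reacting atom, C2. The four alkynes are `[CH:7]#[C:2]CC#N`, `[CH:7]#[C:2]c1ccco1`, `[CH:7]#[C:2]C(F)F` and `[CH:7]#[C:2]c1ncco1`, bearing the cyanomethyl, 2-furyl, difluoromethyl and oxazol-2-yl groups in that order. As drawn, they fall into two pairs. In the 2-furyl and oxazol-2-yl members, a five-membered ring joins C2 through a ring carbon. That ring carbon is bonded to oxygen in the 2-furyl group, and to both oxygen and nitrogen in the oxazol-2-yl group. In the cyanomethyl and difluoromethyl members, a saturated carbon joins C2. That carbon bears a hydrogen and two fluorines in the difluoromethyl group, and two hydrogens and a cyano group in the cyanomethyl group. The forecaster reasoned that the filled orbital of the diazo compound would dominate the interaction. It reasoned that the barrier would fall as the alkyne became poorer in electrons and as conjugation lowered its empty orbital. The forecaster expected that the oxazol-2-yl group would give the lowest barrier because it would be both conjugated and electron-poor. The 2-furyl group should come second because its electron-rich ring would help less. The difluoromethyl group was expected to come third because it would withdraw electrons only inductively through a saturated carbon. The forecaster expected that the cyanomethyl group would give the highest barrier because a methylene would insulate its cyano group from the triple bond. For the numbers from here on, energies are given in electronic energy at ωB97M-V/def2-TZVP//B3LYP-D3(BJ)/def2-SVP in the gas phase and a barrier is counted from the separated molecules, unless something else is named. Turning to the barriers of the four members: the blind forecast that the barriers would rise in the order the oxazol-2-yl member, the 2-furyl member, the difluoromethyl member and the cyanomethyl member does not hold: in rising order of the barrier in electronic energy above the separated molecules at ωB97M-V/def2-TZVP//B3LYP-D3(BJ)/def2-SVP in the gas phase: the difluoromethyl member, 12.7 kcal/mol; the oxazol-2-yl member, 14.2 kcal/mol, and the cyanomethyl member, 14.5 kcal/mol, and the 2-furyl member, 15.2 kcal/mol, about the same. These four values cover a range of 2.5 kcal/mol between the lowest and the highest value of the barrier in electronic energy above the separated molecules at ωB97M-V/def2-TZVP//B3LYP-D3(BJ)/def2-SVP in the gas phase in the series. What else changes from member to member? The first quantity to compare is the energy difference between the two sides of the reaction. In rising order of the reaction energy in electronic energy between the separate, relaxed molecules of the two sides at ωB97M-V/def2-TZVP//B3LYP-D3(BJ)/def2-SVP in the gas phase: the cyanomethyl member, -56.2 kcal/mol, and the difluoromethyl member, -56.2 kcal/mol, and the 2-furyl member, -55.6 kcal/mol, and the oxazol-2-yl member, -55.4 kcal/mol, about the same. For the analysis of the transition states, bond orders are Wiberg bond orders in the IAO basis and charges are IAO charges, at B3LYP-D3(BJ)/def2-SVP. How far have the forming bonds come at this point? The transition state is early in all four members. On average the two forming bonds stand at 26% of their change in bond order at the transition state of the cyanomethyl member, and on average the two forming bonds stand at 26% of their change in bond order at the transition state of the 2-furyl member. Then on average the two forming bonds stand at 26% of their change in bond order at the transition state of the difluoromethyl member, and on average the two forming bonds stand at 26% of their change in bond order at the transition state of the oxazol-2-yl member. The bond that closes onto the carbon bearing the group is N1-C2, and its length is the quantity to look at now. In rising order of the length of N1-C2 at the transition state: the cyanomethyl member, 2.31 Å, and the difluoromethyl member, 2.32 Å, about the same; the 2-furyl member, 2.37 Å; the oxazol-2-yl member, 2.42 Å. How evenly do the two forming bonds change in each member? In rising order of the synchronicity at the transition state: the oxazol-2-yl member, 0.73; the 2-furyl member, 0.82, and the difluoromethyl member, 0.84, and the cyanomethyl member, 0.87, about the same. The remaining quantity is the charge on the atoms that take up new bonds, read one atom at a time. At C2, the calculation places -0.06 e on C2 at the transition state of the cyanomethyl member and -0.09 e on C2 at the transition state of the 2-furyl member. The same atom carries -0.11 e on C2 at the transition state of the difluoromethyl member and -0.08 e on C2 at the transition state of the oxazol-2-yl member. Its neighbour C7 holds -0.22 e on C7 at the transition state of the cyanomethyl member and -0.23 e on C7 at the transition state of the 2-furyl member. In the other two alkynes, C7 holds -0.20 e on C7 at the transition state of the difluoromethyl member and -0.19 e on C7 at the transition state of the oxazol-2-yl member. On the diazo side, the terminal nitrogen shows -0.10 e on N1 at the transition state of the cyanomethyl member and -0.06 e on N1 at the transition state of the 2-furyl member. The same nitrogen shows -0.08 e on N1 at the transition state of the difluoromethyl member and -0.07 e on N1 at the transition state of the oxazol-2-yl member.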